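`N#CC[N:4]=[C:7]=[N:10]CC#N.[O:3]=[CH:8][OH:9]`

C7 stands between N4 and N10, doubly bonded to both, and each of these nitrogens carries a methylene group that bears a cyano group: `N#CC[N:4]=[C:7]=[N:10]CC#N`. In the partner `[O:3]=[CH:8][OH:9]`, C8 holds a hydrogen, a double bond to O3 and a single bond to O9, and O9 carries H9. The whole step is drawn as `N#CC[N:4]=[C:7]=[N:10]CC#N.[O:3]=[CH:8][OH:9]>>N#CC[NH:4]/[C:7](=[N:10]/CC#N)[O:3][CH:8]=[O:9]`. As drawn, from left to right, this step is an addition of a carboxylic acid to a carbodiimide over a ring of six, giving the O-acylisourea.

What has to change between the two sides? N4-H9 forms, C7-O3 forms and O9-H9 breaks. N4-C7 drops to a single bond, O3-C8 drops to a single bond, and C8-O9 rises to a double bond. Two questions stay open: how high is the saddle point between the two sides, and from where is that height counted?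

Take the height of the saddle point. For this question, what follows is electronic energy at ωB97M-V/def2-TZVP on geometries from B3LYP-D3(BJ)/def2-SVP in the gas phase, with each barrier counted from the separated molecules, wherever nothing else is named. The calculation gives a barrier of 9.8 kcal/mol above the separated molecules, in electronic energy at ωB97M-V/def2-TZVP//B3LYP-D3(BJ)/def2-SVP in the gas phase.

From where else can the count start? Two partners offer a second starting point beside the separated molecules: the complex that they form. Counted from there, the same saddle point has a barrier of 18.6 kcal/mol above the complex of the two partners, in electronic energy at ωB97M-V/def2-TZVP//B3LYP-D3(BJ)/def2-SVP in the gas phase.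

How far apart do the two zeros lie? Counted from the complex of the two partners the barrier in electronic energy at B3LYP-D3(BJ)/def2-SVP in the gas phase is 13.0 kcal/mol higher than counted from the separated molecules. Keep basis-set superposition in mind: with a double-zeta basis, partners that sit close use each other's basis functions, so the complex and the saddle point both come out a few kcal/mol too low relative to the separated molecules.

What do other levels make of these geometries? With the saddle point and the minima on both sides kept as optimised at B3LYP-D3(BJ)/def2-SVP, the barrier in electronic energy above the separated molecules in the gas phase comes to 2.9 kcal/mol at B3LYP-D3(BJ)/def2-SVP, 9.9 kcal/mol at M06-2X/6-311+G(d,p), 6.8 kcal/mol at M06-2X/6-31G(d), 7.4 kcal/mol at PBE0-D3(BJ)/def2-TZVP and 9.8 kcal/mol at ωB97M-V/def2-TZVP.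

How does each compare with the level on which the geometries were optimised? Taken in turn, going from B3LYP-D3(BJ)/def2-SVP to M06-2X/6-31G(d)//B3LYP-D3(BJ)/def2-SVP, in electronic energy in the gas phase, raises the barrier, counted from the separated molecules, by 3.9 kcal/mol. Next, going from B3LYP-D3(BJ)/def2-SVP to PBE0-D3(BJ)/def2-TZVP//B3LYP-D3(BJ)/def2-SVP, in electronic energy in the gas phase, raises the barrier, counted from the separated molecules, by 4.5 kcal/mol. Last, going from B3LYP-D3(BJ)/def2-SVP to M06-2X/6-311+G(d,p)//B3LYP-D3(BJ)/def2-SVP, in electronic energy in the gas phase, raises the barrier, counted from the separated molecules, by 7.0 kcal/mol.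

What happens to the barrier once a continuum surrounds the molecules? The first solvent comes in two models: at B3LYP-D3(BJ)/def2-SVP, in electronic energy, a conductor-like polarizable continuum model of toluene in place of the gas phase raises the barrier, counted from the separated molecules, by 2.5 kcal/mol, and at B3LYP-D3(BJ)/def2-SVP, in electronic energy, the SMD (solvation model based on density) continuum model of toluene in place of the gas phase raises the barrier, counted from the separated molecules, by 2.9 kcal/mol. The second solvent also comes in two models: at B3LYP-D3(BJ)/def2-SVP, in electronic energy, a conductor-like polarizable continuum model of acetonitrile in place of the gas phase raises the barrier, counted from the separated molecules, by 4.3 kcal/mol, and at B3LYP-D3(BJ)/def2-SVP, in electronic energy, the SMD (solvation model based on density) continuum model of acetonitrile in place of the gas phase raises the barrier, counted from the separated molecules, by 4.6 kcal/mol.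

Where does the step lead? The step has a reaction energy that comes to -10.7 kcal/mol between the minima at the two ends of the path, in electronic energy at B3LYP-D3(BJ)/def2-SVP in the gas phase. The path has a reaction energy that comes to -12.2 kcal/mol between the minima at the two ends of the path, in electronic energy at ωB97M-V/def2-TZVP//B3LYP-D3(BJ)/def2-SVP in the gas phase.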